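Reactant end, notes for later me: two molecules, no new bond between them yet. The step as drawn: `[CH:2]#[N+:4][CH2-:6].C1COC([C:3]#[CH:8])O1>>C1COC([C:3]2=[CH:8][CH2:6][N:4]=[CH:2]2)O1`. The step drawn here, read from left to right, is a 1,3-dipolar cycloaddition of a nitrile ylide to an alkyne.

Start with `[CH:2]#[N+:4][CH2-:6]`. C2 carries one hydrogen and is triple-bonded to N4. N4 holds the formal plus charge and is singly bonded to C6, a methylene end with the formal minus charge. So the chain runs C2, N4, C6, and its two outer carbons are the atoms that take on new partners.

The other molecule, `[CH:8]#[C:3]C1OCCO1`, is an alkyne. C3 and C8 share the triple bond; C8 carries a hydrogen and C3 carries the ring substituent. That ring has five atoms, two of them oxygen, and it comes through the drawing unchanged.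

Reading across the arrow, two bonds form: C2-C3 and C6-C8. The pairing comes straight from the drawing: the ring-bearing C3 goes to C2, and the hydrogen-bearing C8 goes to C6. C3-C8 and C2-N4 are each drawn triple on the left and double on the right. The right side holds a new five-membered ring with one nitrogen in it.

Two things stay open from the drawing alone: how high the barrier is and where the transition state falls on the path.

For the numbers from here on, unless something else is named, an energy here is an electronic energy at B3LYP-D3(BJ)/def2-SVP in the gas phase, and a barrier is counted from the complex of the two partners. The bond orders are of Wiberg's kind, in the IAO basis.

The atom pairs to keep in view are C2 with C3 and C6 with C8. 25% into the stretch of the path in which the bonds change, the electronic energy at B3LYP-D3(BJ)/def2-SVP in the gas phase stands at 8.7 kcal/mol above the complex of the two partners; C2-C3 is 2.42 Å long (bond order 0.18), C6-C8 is 2.57 Å long (0.18). Where does the transition state lie? The transition state lies at 27% of the stretch of the path in which the bonds change. How high does it stand? The calculation gives a barrier in electronic energy above the complex of the two partners at B3LYP-D3(BJ)/def2-SVP in the gas phase that comes to 8.7 kcal/mol, and beside it stands a barrier in electronic energy above the complex of the two partners at ωB97M-V/def2-TZVP//B3LYP-D3(BJ)/def2-SVP in the gas phase that comes to 9.5 kcal/mol. How far have the two forming bonds come at that saddle point? The two forming bonds have made 19% of their change in bond order at the transition state, on average: by that measure (under 40% early, over 60% late) it is early; where it lies on the way, in per cent of the stretch, is another measure. The path has a single stage.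

Look again at C2-C3 and C6-C8, the two new bonds in the ring. 98% into the stretch of the path in which the bonds change, the electronic energy at B3LYP-D3(BJ)/def2-SVP in the gas phase stands at 74.0 kcal/mol below the complex of the two partners; C2-C3 is 1.55 Å long (bond order 1.03), C6-C8 is 1.67 Å long (0.97). At 98% of that stretch the path is not yet at its end: the energy there lies 17.1 kcal/mol above the minimum at the product end of the path. The step has a reaction energy in electronic energy between the minima at the two ends of the path at B3LYP-D3(BJ)/def2-SVP in the gas phase that comes to -91.1 kcal/mol.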